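The question is what stands on each side of the step `COC(=O)[C:1](/[CH:9]=[N:2]/c1ccncc1)=[N+:4]=[N-:8]>>COC(=O)[c:1]1[cH:9][n:2](-c2ccncc2)[n:8][n:4]1`, which bonds change between the two sides, and where this step stands in its class.

As drawn, from left to right, this step is a ring closure of an alpha-diazoimine to a 1,2,3-triazole.

On the left, C1 carries a methyl ester group, bound through the carbonyl carbon, and is bonded to C9, a carbon with one hydrogen. C9 is doubly bonded to N2, and N2 carries a pyridine ring, joined through the carbon opposite the ring nitrogen. C1 is also the carbon of the diazo group: it is doubly bonded to N4, which is doubly bonded to the terminal N8. The formal charges are plus on N4 and minus on N8. The atoms N2, C9, C1, N4 and N8 make up an open chain, with N2 and N8 at its two ends.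

On the right stands a molecule with no formal charges. Its new ring has five atoms, two carbons and three adjacent nitrogens. The new bond is N2-N8, and it closes this ring; it is the one bond that forms, and no bond breaks. As drawn, C9-C1 rises to a double bond, and N2-C9 and C1-N4 each drop to a single bond. N2 now has three neighbours: C9, N8 and the pyridine carbon. N8, a terminal atom on the left, has two nitrogen neighbours on the right, N2 and N4, and carries no substituent.

One set of geometries, optimised at B3LYP-D3(BJ)/def2-SVP, serves both levels; electronic energies in the gas phase are used throughout; reaction energies are differences between the reactant and the product, each at its lowest located minimum.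

At B3LYP-D3(BJ)/def2-SVP this step's reaction energy is -12.5 kcal/mol; at ωB97M-V/def2-TZVP it is -16.9 kcal/mol; the shift is -4.4 kcal/mol.

For this class (92 counted steps), shifts run from -5.7 kcal/mol to -3.9 kcal/mol in eight cases of ten, with a median of -4.5 kcal/mol; this step is among those counted and lies inside that span.

Given a further step of the class, the class's rule gives its reaction energy at ωB97M-V/def2-TZVP as the one at B3LYP-D3(BJ)/def2-SVP less 4.5 kcal/mol, usually to within 1.2 kcal/mol, that span's farthest reach from its median; such a margin covers the move from one level to the other and says nothing of the error left at the second.

For this step the rule yields -12.5 kcal/mol less 4.5 kcal/mol, that is -17.0 kcal/mol; the calculation at ωB97M-V/def2-TZVP has -16.9 kcal/mol, 0.1 kcal/mol away, inside the margin.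

How often such an estimate holds was counted on some computed cases of the class; for further cases it may hold less often.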